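The path begins at the reactant end, with two separate molecules and every bond as drawn on the left of this scheme: `C/[CH:7]=[N+:5](/C)[O-:8].C[C:3](C(F)(F)F)=[CH2:9]>>C[C@H:7]1[N:5](C)[O:8][C@@:3](C)(C(F)(F)F)[CH2:9]1`. On the left stands the nitrone: C7 bears a methyl group and one hydrogen and is double-bonded to N5. N5 carries a methyl group and a formal positive charge, and it is singly bonded to O8, which carries a formal negative charge. Beside it stands the alkene: C9 is a methylene end, double-bonded to C3, and C3 bears a methyl group and the trifluoromethyl group.

The step drawn here, read from left to right, is a 1,3-dipolar cycloaddition of a nitrone to an alkene.

In the structure on the right, two new bonds join the two molecules. C7-C9 forms between the nitrone carbon and the methylene end, and O8-C3 forms between the oxygen and the carbon that bears the trifluoromethyl group. C7-N5 drops to a single bond, and C9-C3 drops to a single bond. N5 remains bonded to O8, to C7 and to its methyl group, so the ring drawn on the right holds O8, N5, C7, C9 and C3: five atoms. Every atom of the two molecules is found in that ring or on it. The formal charges are gone from the drawing: N5 and O8 are neutral there. C7 and C3 stand as stereocentres, C7 with its methyl group and C3 with both of its groups.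

From here on the account runs on computed numbers. Unless something else is named, barriers are counted from the complex of the two partners and given in electronic energy, in the gas phase, at B3LYP-D3(BJ)/def2-SVP. By bond order is meant the Wiberg bond order in the IAO basis, by charge the IAO charge.

Four atoms carry the new bonds: C7, C9, O8 and C3. How far apart do C7 and C9 stand, and O8 and C3, at a point partway up the climb? Once 26% of the stretch of the path in which the bonds change lies behind, the electronic energy at B3LYP-D3(BJ)/def2-SVP in the gas phase has come to 11.1 kcal/mol above the complex of the two partners; C7-C9 measures 2.45 Å (bond order 0.16), O8-C3 measures 2.34 Å (0.14).

Where does the transition state lie? The transition state comes at 48% of the stretch of the path in which the bonds change.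

How high does it stand? The climb to it comes out as a barrier of 15.1 kcal/mol at B3LYP-D3(BJ)/def2-SVP in the gas phase, in electronic energy, above the complex of the two partners. Beside it stands a barrier of 19.1 kcal/mol at ωB97M-V/def2-TZVP//B3LYP-D3(BJ)/def2-SVP in the gas phase, in electronic energy, above the complex of the two partners.

How far have the bond changes come at that saddle point? Judged by how far the bond changes have come at the transition state, 38% on average (under 40% early, over 60% late), the transition state is early; the per cent of the stretch says where it lies on the way, which is another measure.

The path has a single stage.

The atoms to watch on the far side are again C7, C9, O8 and C3. What do C7-C9 and O8-C3 measure beyond the transition state? Once 74% of the stretch of the path in which the bonds change lies behind, the electronic energy at B3LYP-D3(BJ)/def2-SVP in the gas phase has come to 4.0 kcal/mol above the complex of the two partners; C7-C9 measures 1.78 Å (bond order 0.81), O8-C3 measures 1.90 Å (0.62). From the point at 74% of that stretch the energy has 26.1 kcal/mol yet to fall to the minimum at the product end of the path. The step has a reaction energy of -22.1 kcal/mol at B3LYP-D3(BJ)/def2-SVP in the gas phase, in electronic energy, between the minima at the two ends of the path.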